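The forecaster could see the structures and the bonds that change, and it could see no energy, no length and no charge from the calculation. The reaction as drawn runs `CC[N+:1](=[CH2:7])[O-:2].COC(=O)CC[C:3]#[CH:9]>>CC[N:1]1[CH2:7][C:3](CCC(=O)OC)=[CH:9][O:2]1`. As drawn, from left to right, this step is a 1,3-dipolar cycloaddition of a nitrone to an alkyne. Partner A is `[CH2:7]=[N+:1]([O-:2])CC`, which bears N1, O2 and C7, and partner B is `[CH:9]#[C:3]CCC(=O)OC`, which bears C3 and C9.

Start with the drawing. N1 carries the ethyl group and is bonded to both C7 and O2, so partner A offers two ends to the triple bond. C7 carries two hydrogens and no other group. O2 bears the formal negative charge and N1 the formal positive one. In partner B, C3 carries the chain that ends in the ester group, and C9 is the terminal carbon with its one hydrogen. Two saturated carbons separate the ester group from the triple bond. Two bonds form, C7-C3 and O2-C9, and a ring of five atoms closes, running N1, C7, C3, C9, O2. In the product C3 and C9 share a double bond, and N1 is joined to C7 and O2 by single bonds.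

From these structures one would expect the ester group to pull only weakly on the triple bond, so the alkyne should behave as a plain terminal alkyne. The forecaster reasoned that joining C7 to C3 would put the chain next to C7, and that this orientation would get no electronic help. It expected a somewhat raised barrier for this reason. The forecaster reasoned that two new sigma bonds would make the step strongly exothermic, and it expected an early transition state with both forming bonds long. It expected C7-C3 to be the shorter of the two, since it mistook C7 for the nucleophilic end, which in a nitrone is the oxygen, and so reasoned that C7 should reach the alkyne before the oxygen does.

Now to the energies. Unless something else is named, barriers are counted from the complex of the two partners and given in electronic energy, in the gas phase, at ωB97M-V/def2-TZVP//B3LYP-D3(BJ)/def2-SVP. How high is the climb from the complex to the saddle point? One set of structures, the saddle point and the minima on both sides as optimised at B3LYP-D3(BJ)/def2-SVP, gives a barrier in electronic energy above the complex of the two partners in the gas phase of 17.3 kcal/mol at B3LYP-D3(BJ)/def2-SVP, 18.5 kcal/mol at M06-2X/6-31G(d), 17.7 kcal/mol at PBE0-D3(BJ)/def2-TZVP, 22.1 kcal/mol at ωB97X-D/def2-TZVP and 20.6 kcal/mol at ωB97M-V/def2-TZVP. The blind forecast of 17.0 kcal/mol for the barrier in electronic energy above the complex of the two partners at ωB97M-V/def2-TZVP//B3LYP-D3(BJ)/def2-SVP in the gas phase lies 3.6 kcal/mol under the calculated value.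

From complex to finished ring, the calculation arrives at a -42.2 kcal/mol reaction energy between the minima at the two ends of the path, in electronic energy at ωB97M-V/def2-TZVP//B3LYP-D3(BJ)/def2-SVP in the gas phase. What does it cost to pull each partner into its shape at the saddle point? The electronic distortion energy of partner A at B3LYP-D3(BJ)/def2-SVP in the gas phase, 12.3 kcal/mol, and that of partner B, 11.3 kcal/mol, are about the same. Set against that stands an electronic interaction energy of -15.2 kcal/mol between the two distorted partners at the transition state at B3LYP-D3(BJ)/def2-SVP in the gas phase. How do the orbitals of the two partners line up? The gap from the HOMO of partner A to the LUMO of partner B at B3LYP-D3(BJ)/def2-SVP, 6.2 eV, is smaller than the gap from the HOMO of partner B to the LUMO of partner A at B3LYP-D3(BJ)/def2-SVP, 6.6 eV.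

Then to the geometry of the saddle point, which has a single imaginary frequency of 418i cm-1. The carbon-carbon contact comes up next. The optimised structure has C7-C3 measuring 2.16 Å at the transition state. The forecast of 2.18 Å for C7-C3 is 0.02 Å longer than the calculated value and counts as a hit. The contact between oxygen and the terminal carbon is the other one to read, and there the structure has O2-C9 measuring 2.11 Å. The forecast of 2.32 Å for O2-C9 is 0.21 Å longer than the calculated value. For scale, the finished ring has C7-C3 measuring 1.51 Å at the product end of the path and O2-C9 measuring 1.36 Å.

How far have the bonds come at the saddle point? Charges are IAO charges and bond orders are Wiberg bond orders in the IAO basis, at B3LYP-D3(BJ)/def2-SVP. The two new bonds show a bond order of 0.36 for C7-C3 at the transition state and a bond order of 0.33 for O2-C9. The bonds already present in the partners show a bond order of 1.39 for C7-N1, a bond order of 2.48 for C3-C9 and a bond order of 1.23 for N1-O2. Along the path the bonds change in one stage. The two forming bonds have made 33% of their change in bond order on average at the transition state. The blind forecast that the transition state would be early holds: the saddle point is early.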